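Begin with what stays put: every bond survives this step, and the two fused rings, the methyl on the ring nitrogen and the side chain with its dimethylamino end are the same on both sides. Here is the drawing.

`C(Nc1ncc2[cH:7][c:4](c(=O)n(C)c2c1)[NH:6][C:2]([CH3:5])=[O:3])CN(C)C`

The moving part is C2-N6, the link between the acetyl carbonyl carbon and the nitrogen on C4. What happens there? What happens here is a turn around the bond from carbon to nitrogen of an N-aryl amide. C4 and H6 trade places: C4 is on the side of O3 at the outset, H6 at the finish. Behind both geometries and energies stands a neural network potential, OrbMol v2.

The forecaster, seeing only the drawing, took the start for the usual arrangement of a secondary amide, helped by its surroundings: H6 could lean toward the ring carbonyl oxygen, O3 could accept a soft contact from the hydrogen on C7, and the ring could lie flat and conjugated with the amide. Turning about C2-N6, the forecaster reasoned, would break the overlap between the lone pair on N6 and the carbonyl, and N6 would pucker at the saddle. That lone pair was partly shared with the ring, which weakened the amide resonance and put the barrier somewhat under that of a plain secondary alkyl amide, while losing the stabilising contacts at the saddle gave part of that back. At the end, the forecaster judged, the ring would press against the acetyl methyl C5 and twist out of plane, giving up conjugation and the contact between O3 and the hydrogen on C7, though H6 might keep some contact with the ring carbonyl oxygen. That end state was therefore placed moderately above the start. With resonance lost at the saddle, the axis was taken to stretch toward a near-single bond.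

How does the axis respond? At the top C2-N6 is 1.44 Å; it is 1.36 Å at the outset and 1.38 Å at the finish. For the axis at the saddle point the guess, 1.44 Å, equals what was computed. Does the nitrogen stay as it was? The sum of the three bond angles at N6 reads about 345° at the top, against 360° at the outset and 359° at the finish. Where do the groups go? The torsion O3-C2-N6-H6 is about 180° at the outset, 67° at the top and about 10° at the finish. At the top the dihedral angle O3-C2-N6-C4 comes to -66°; it is about 0° at the outset and about 175° at the finish. At the top C4 and H6 straddle the carbonyl plane and lean toward O3. Just one of the two paths over the top was followed. And the ring? The twist about N6-C4 (zero when flat) goes from about 0° at the outset to about 25° at the top and to about 30° at the finish. The potential imitates ωB97M-V/def2-TZVPD.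

Now the energies. Barriers start from the first minimum, as gas-phase electronic energy. The turn costs a barrier of 18.2 kcal/mol. The barrier rests on one starting conformer. For the barrier the guess came to 16.0 kcal/mol, 2.2 kcal/mol too low. And the end of the path? The second minimum sits 5.7 kcal/mol above the first. That leaves 12.5 kcal/mol for the reverse step. For end minus start the forecast was 4.5 kcal/mol, 1.2 kcal/mol too low.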